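`O=[c:8]1[nH][o:4][c:9](O)[cH:6]1`

Let us put the bonds on the board. Three of them change as drawn: C8-O4 forms, C8-C6 breaks, C9-O4 breaks. We start from the five-membered ring `O=[c:8]1[nH][o:4][c:9](O)[cH:6]1`. In it O4 is joined to the ring nitrogen and to C9, C9 carries a hydroxyl group and is joined to C6, and C6 is joined to the carbonyl carbon C8, which goes back to the nitrogen.

Now we follow what the cuts do. Once C8-C6 breaks and C9-O4 breaks, the two carbons C9 and C6 have no link left to the other ring atoms, so they leave as a fragment of their own, `O[C:9]#[CH:6]`, drawn with a triple bond between C9 and C6. What remains is C8, the nitrogen and O4. When C8-O4 forms, these three atoms close a small ring, `O=[C:8]1N[O:4]1`, with the carbonyl oxygen still on C8. So one ring of five atoms gives a ring of three atoms and an alkyne bearing a hydroxyl group.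

At the saddle point the reacting atoms O4, C9, C6 and C8 form a ring of four atoms. We have the saddle point and the minima on both sides of it optimised at B3LYP-D3(BJ)/def2-SVP, and every other level is a single point on those geometries.

What do we want to know? How high is the climb to this saddle point? How much does that number move when we keep the geometries and change the functional and the basis set? And where does the product pair lie relative to the starting ring?

Before any energy goes on the board, our convention: barriers are counted from the minimum at the reactant end of the path; unless something else is named they are given in electronic energy, in the gas phase, at B3LYP-D3(BJ)/def2-SVP.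

For the height of the climb, the calculation gives a 115.3 kcal/mol barrier in electronic energy above the minimum at the reactant end of the path at B3LYP-D3(BJ)/def2-SVP in the gas phase. Leaving the dispersion term out and keeping the basis set, the calculation gives a 115.1 kcal/mol barrier in electronic energy above the minimum at the reactant end of the path at B3LYP/def2-SVP//B3LYP-D3(BJ)/def2-SVP in the gas phase. With the next functional, and the next basis set, we find a 113.7 kcal/mol barrier in electronic energy above the minimum at the reactant end of the path at M06-2X/def2-TZVP//B3LYP-D3(BJ)/def2-SVP in the gas phase. With the last functional on our list, the calculation gives a 113.6 kcal/mol barrier in electronic energy above the minimum at the reactant end of the path at ωB97M-V/def2-TZVP//B3LYP-D3(BJ)/def2-SVP in the gas phase.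

Now the two ends of the path. The calculation gives a reaction energy of 85.1 kcal/mol in electronic energy between the minima at the two ends of the path at B3LYP-D3(BJ)/def2-SVP in the gas phase. Then comes a reaction energy of 83.8 kcal/mol in electronic energy between the minima at the two ends of the path at B3LYP/def2-SVP//B3LYP-D3(BJ)/def2-SVP in the gas phase. After that we get a reaction energy of 80.7 kcal/mol in electronic energy between the minima at the two ends of the path at M06-2X/def2-TZVP//B3LYP-D3(BJ)/def2-SVP in the gas phase. The fourth entry is a reaction energy of 82.2 kcal/mol in electronic energy between the minima at the two ends of the path at ωB97M-V/def2-TZVP//B3LYP-D3(BJ)/def2-SVP in the gas phase.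

Finally the shifts of the barrier, in the same order of levels. According to the calculation, going from B3LYP-D3(BJ)/def2-SVP to B3LYP/def2-SVP//B3LYP-D3(BJ)/def2-SVP, in electronic energy in the gas phase, moves the barrier, counted from the minimum at the reactant end of the path, by 0.2 kcal/mol, which counts as about the same. Next, going from B3LYP-D3(BJ)/def2-SVP to M06-2X/def2-TZVP//B3LYP-D3(BJ)/def2-SVP, in electronic energy in the gas phase, lowers the barrier, counted from the minimum at the reactant end of the path, by 1.6 kcal/mol. And for the last level, going from B3LYP-D3(BJ)/def2-SVP to ωB97M-V/def2-TZVP//B3LYP-D3(BJ)/def2-SVP, in electronic energy in the gas phase, lowers the barrier, counted from the minimum at the reactant end of the path, by 1.7 kcal/mol.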